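One group differs between the two reactions: the alkyne partner carries a methyl group in `C#CC` and a methoxy group in `C#COC`, while the other partner, `CC(=O)C(=C=O)c1cccnc1`, is the same in both. For the methyl member the whole change reads `C[C:8](=[O:1])[C:6](c1cccnc1)=[C:7]=[O:4].C[C:10]#[CH:3]>>C[c:8]1[o:1][c:10](C)[cH:3][c:7](=[O:4])[c:6]1-c1cccnc1`.

The group stands directly on C10, an atom that gains a bond. Two bonds form: O1-C10, from the carbonyl oxygen, and C7-C3, from the terminal alkyne carbon to the carbon that carries O4. Each product, `Cc1cc(=O)c(-c2cccnc2)c(C)o1` and `COc1cc(=O)c(-c2cccnc2)c(C)o1`, holds a new six-membered ring with one oxygen in it. What does putting methoxy in place of methyl do to the barrier, and what does it do to each new bond at the transition state?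

The barrier comes next. Energies are given in electronic energy at ωB97M-V/def2-TZVP//B3LYP-D3(BJ)/def2-SVP in the gas phase, unless something else is named, and a barrier is counted from the separated molecules. In the calculation, from the methoxy member to the methyl member the barrier in electronic energy above the separated molecules at ωB97M-V/def2-TZVP//B3LYP-D3(BJ)/def2-SVP in the gas phase goes up by 9.4 kcal/mol, from 11.0 kcal/mol to 20.4 kcal/mol.

O1-C10 is the bond at the carbon that carries the group. How long is it at each transition state? In the optimised structures, O1-C10 at the transition state of the methoxy member, 2.63 Å, is longer than that bond at the transition state of the methyl member, 2.37 Å.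

C7-C3 ends at C3, the neighbour of C10. What length does this bond show? C7-C3 at the transition state of the methyl member, 1.97 Å, is shorter than that bond at the transition state of the methoxy member, 2.13 Å.

Lengths are one measure of the two new bonds, and bond orders are another. The bond orders are of Wiberg's kind, in the IAO basis, at B3LYP-D3(BJ)/def2-SVP. How far have the forming bonds come? The mean share of their change in bond order that the two forming bonds have made at the transition state of the methoxy member, 14%, is smaller than that at the transition state of the methyl member, 23%. The transition state is early in both members.

Which of the two new bonds has come further in each member? At the transition state of the methoxy member, O1-C10 is less advanced than C7-C3, and at the transition state of the methyl member, O1-C10 is less advanced than C7-C3.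

How evenly do the two bonds change? The synchronicity at the transition state of the methoxy member, 0.16, is smaller than that at the transition state of the methyl member, 0.41.

Where does the step end, relative to the separate molecules? The reaction energy in electronic energy between the separate, relaxed molecules of the two sides at ωB97M-V/def2-TZVP//B3LYP-D3(BJ)/def2-SVP in the gas phase for the methoxy member, -73.0 kcal/mol, is lower than that for the methyl member, -60.5 kcal/mol.

Does the barrier go along with the C7-C3 distance at the transition state?

In this pair the lower barrier in electronic energy above the separated molecules at ωB97M-V/def2-TZVP//B3LYP-D3(BJ)/def2-SVP in the gas phase goes with the longer C7-C3 distance at the transition state.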